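A forecaster given this step saw the structures, the bonds that change, the level and the medium, and it saw no number of the calculation: no energy, no length, no bond order. The step as drawn is `COc1cccc([S@:2]([CH2:6][CH:4]=[CH2:9])=[O:1])c1>>COc1cccc([S:2][O:1][CH2:9][CH:4]=[CH2:6])c1`. As drawn, from left to right, this step is a [2,3]-sigmatropic rearrangement of an allylic sulfoxide or selenoxide (the Mislow-Evans type). On the left, S2 carries O1, an aryl ring with a methoxy group meta to sulfur, and an allyl chain attached through C6, and the chain has its double bond between C4 and C9. On the right, O1 stands between S2 and C9, and the double bond lies between C4 and C6. C9-O1 forms and C6-S2 breaks. C4-C6 rises to a double bond, while C9-C4 and S2-O1 each drop to a single bond. The reacting atoms O1, S2, C6, C4 and C9 form a ring of five atoms at the transition state.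

The forecaster reasoned from the bonds on the two sides. It reasoned that the product would hold a weak sulfur-oxygen single bond in place of the strong sulfinyl bond. It concluded that the step should be uphill. The forecaster thought the cyclic geometry well suited to the shift. It judged the bonds involved to be fairly soft. From these points the forecaster reasoned its way to a single figure for the barrier. C6-S2 was expected to be stretched beyond its normal length at the transition state. C9-O1 was expected to stay long because oxygen would be attacking a carbon still largely part of the alkene. The forecaster argued that the concerted, cyclic nature of the shift would keep the transition state near the middle of the path. It concluded that the transition state would be central.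

The optimised structures can now be taken one item at a time, beginning with the bond that breaks. The calculation starts from C6-S2 measuring 1.90 Å at the reactant end of the path and arrives at C6-S2 measuring 2.49 Å at the transition state. The forecast of 2.35 Å for C6-S2 came out 0.14 Å too short, which counts as a hit. On the oxygen side of the ring, the computed path pairs C9-O1 measuring 1.44 Å at the product end of the path with C9-O1 measuring 2.10 Å at the transition state. The forecast of 2.05 Å for C9-O1 came out 0.05 Å too short, which counts as a hit.

Lengths describe the atoms, and the electrons need a description of their own. In what comes next, by bond order is meant the Wiberg bond order in the IAO basis, by charge the IAO charge, at B3LYP-D3(BJ)/def2-SVP. The two bonds that form and break appear as C9-O1 with a bond order of 0.35 at the transition state and C6-S2 with a bond order of 0.33. The allyl chain carries C4-C6 with a bond order of 1.48 and C9-C4 with a bond order of 1.48. The link between sulfur and oxygen stands as S2-O1 with a bond order of 1.17.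

Charges offer a further view of the four atoms at the ends of those two bonds. At sulfur the calculation sets S2 with a charge of 1.03 e at the reactant end of the path beside S2 with a charge of 0.70 e at the transition state. At the oxygen the pair is O1 with a charge of -0.86 e at the reactant end of the path and O1 with a charge of -0.69 e at the transition state. The carbon bound to sulfur on the left shows C6 with a charge of -0.37 e at the reactant end of the path and C6 with a charge of -0.27 e at the transition state. The terminal alkene carbon on the left shows C9 with a charge of -0.27 e at the reactant end of the path and C9 with a charge of -0.17 e at the transition state.

How far have the bonds come at the top of the path? C9-O1 stands at 35% of its change in bond order, and C6-S2 stands at 59% of its change in bond order. The two forming and breaking bonds have made 47% of their change in bond order on average. The blind forecast that the transition state would be central holds: this is a central transition state. On the course of the path, the path runs in one stage, and along the path C9-O1 lags behind C6-S2.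

The height of the climb remains. Throughout, energies are given in electronic energy at ωB97M-V/def2-TZVP//B3LYP-D3(BJ)/def2-SVP in the gas phase, unless something else is named, and a barrier is counted from the reactant at its lowest located minimum. Four continuum treatments come in ahead of the main figure, and each is a shift on a gas-phase value. Going from the gas phase to the SMD (solvation model based on density) continuum model of toluene at B3LYP-D3(BJ)/def2-SVP, in electronic energy, moves the barrier, counted from the reactant at its lowest located minimum, by 0.5 kcal/mol, which counts as about the same, and going from the gas phase to a conductor-like polarizable continuum model of toluene at B3LYP-D3(BJ)/def2-SVP, in electronic energy, raises the barrier, counted from the reactant at its lowest located minimum, by 1.2 kcal/mol. Going from the gas phase to the SMD (solvation model based on density) continuum model of acetonitrile at B3LYP-D3(BJ)/def2-SVP, in electronic energy, raises the barrier, counted from the reactant at its lowest located minimum, by 1.3 kcal/mol, and going from the gas phase to a conductor-like polarizable continuum model of acetonitrile at B3LYP-D3(BJ)/def2-SVP, in electronic energy, raises the barrier, counted from the reactant at its lowest located minimum, by 2.2 kcal/mol. Keeping the structures of the saddle point and of the minima on both sides as B3LYP-D3(BJ)/def2-SVP gave them, the barrier in electronic energy above the reactant at its lowest located minimum in the gas phase is 13.1 kcal/mol at B3LYP-D3(BJ)/def2-SVP, 19.7 kcal/mol at M06-2X/6-31G(d), 19.2 kcal/mol at ωB97X-D/def2-SVP, 25.7 kcal/mol at ωB97X-D/def2-TZVP and 25.2 kcal/mol at ωB97M-V/def2-TZVP. The blind forecast of 23.0 kcal/mol for the barrier in electronic energy above the reactant at its lowest located minimum at ωB97M-V/def2-TZVP//B3LYP-D3(BJ)/def2-SVP in the gas phase came out 2.2 kcal/mol too low.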